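Reading the drawing first: an acetyl group and a methyl group sit on the same alkene carbon, which also carries a terminal methylene, in `C=[C:8]([C:4](C)=O)[CH3:5]>>C[CH:4]=O.C=[C:8]=[CH2:5]`. In this step a carbon-hydrogen bond forms, a carbon-carbon bond breaks, a carbon-hydrogen bond breaks and a carbon-carbon single bond becomes a double bond; the steps of its class, steps that start from one molecule, taken from two public data sets and computed anew, all share this pattern of bonds between the same elements. The class takes in which changing bonds share an atom and leaves out all else in a structure; in size the members go up to 10 non-hydrogen atoms.

Now the atoms by label. The reactant is an enone, methyl isopropenyl ketone. C8 is its substituted alkene carbon, with three neighbours: the unlabelled methylene carbon through the double bond, the methyl carbon C5 and the carbonyl carbon C4, each of these last two through a single bond. C4 bears the carbonyl oxygen and a methyl group of its own. H5 is one of the three hydrogens on C5. Note that C4 and C5 are both bonded to C8, with no direct bond between them.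

Four bonds are in play. C5-H5 breaks and C4-H5 forms, a hydrogen transfer between the two neighbours of C8. C4-C8 breaks, and this is the cut that splits one molecule into two. C5-C8 rises to a double bond. At the saddle point, C4, C8, C5 and H5 form a ring of four atoms.

New on the product side: C4 is an aldehyde carbon bearing the former H5, in acetaldehyde, and C8 is the central carbon of allene, with a double bond on each side.

In this class one molecule passes through the saddle point; its barriers here are measured from the minimum at the reactant end of the path, at B3LYP-D3(BJ)/def2-SVP, on that level's own geometries and harmonic frequencies, the gas ideal at 1 atm, 298.15 K. A Gibbs free energy of activation adds to the electronic barrier the changes in zero-point energy, thermal enthalpy and, times minus the temperature, entropy. For this step the calculation gives 99.2 kcal/mol in electronic energy and 95.6 kcal/mol in free energy: its correction is -3.6 kcal/mol. In the 270 steps counted for this class the median correction is -3.1 kcal/mol, four in five from -6.1 kcal/mol to -2.0 kcal/mol; this step's correction lies inside that range. For a further step of the class: its electronic barrier less 3.1 kcal/mol, margin 3.0 kcal/mol: enough in at least four of five counted steps. Here: 96.1 kcal/mol with the median correction, 95.6 kcal/mol by the calculation: 0.5 kcal/mol apart, inside the margin.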